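`O=[C:5]=[CH:1]Cl.FC(F)(F)[CH:7]=[O:3]>>O=[C:5]1[C@H:1](Cl)[C@@H:7](C(F)(F)F)[O:3]1`

`O=[C:5]=[CH:1]F.FC(F)(F)[CH:7]=[O:3]>>O=[C:5]1[C@@H:1](F)[C@H:7](C(F)(F)F)[O:3]1`

Each of the two reactions drawn here, read from left to right, is a [2+2] cycloaddition of a ketene with a carbonyl compound to a beta-lactone.

Both reactions use the same aldehyde, trifluoroacetaldehyde, in which C7 is double-bonded to O3 and carries one hydrogen and a trifluoromethyl group. Both also use a ketene with the same backbone: C5 sits in the middle, double-bonded to its own oxygen on one side and to C1 on the other, and C1 carries one hydrogen. In both members two new bonds form, C1-C7 and C5-O3. C1 of the ketene joins the aldehyde carbon, and C5 joins the aldehyde oxygen. No atom leaves either molecule. C1-C5 drops to a single bond, and C7-O3 drops to a single bond. The one change between the reactions is the halogen on C1: chlorine in the chloro member, fluorine in the fluoro member. That halogen sits directly on C1, an atom that gains a bond. Each product is a beta-lactone, a four-membered ring of three carbons and one oxygen. In it C5 is the carbonyl carbon and is bonded to O3, C1 bears the halogen and C7 bears the trifluoromethyl group, so the two substituents stand on neighbouring ring carbons.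

Two barriers that lie 1.0 kcal/mol or less apart count as too close to call; electronic energy and the gas phase hold for every barrier here; the geometries come from B3LYP-D3(BJ)/def2-SVP for both levels; both members' barriers are counted from the separated molecules.

The barriers at B3LYP/def2-SVP are 17.0 kcal/mol for the chloro member and 11.6 kcal/mol for the fluoro member: the two lie 5.4 kcal/mol apart, and the fluoro member has the lower barrier.

At B3LYP-D3(BJ)/def2-SVP, the chloro member has a barrier of 12.1 kcal/mol and the fluoro member one of 7.3 kcal/mol: the fluoro member has the lower one, by 4.8 kcal/mol.

From B3LYP/def2-SVP to B3LYP-D3(BJ)/def2-SVP the chloro member's barrier moves by -4.9 kcal/mol and the fluoro member's by -4.3 kcal/mol; the gap between the two, counted as the fluoro member's barrier less the chloro member's, changes from -5.4 kcal/mol to -4.8 kcal/mol, by 0.6 kcal/mol.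

For the 461 pairs counted in this class, which 357 reactions make up, 5.6 kcal/mol is the median size of a barrier's move and 0.7 kcal/mol that of a gap's; eight of ten gaps move by 1.4 kcal/mol or less; 356 of the pairs have a gap that is called at B3LYP/def2-SVP: at B3LYP-D3(BJ)/def2-SVP the order is kept in 318 of these, turned round in 1 and too close to call in 37; this pair is among those counted.

Where a further pair of the class comes in, the gap at B3LYP-D3(BJ)/def2-SVP is usually found within 1.4 kcal/mol of the gap at B3LYP/def2-SVP; against a gap's 0.7 kcal/mol, a barrier's own median move is 5.6 kcal/mol: twice as much or more; none of these numbers says how accurate either level is.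

This pair's gap moves by 0.6 kcal/mol, within the 1.4 kcal/mol that eight of ten keep; the pair's order holds: the fluoro member has the lower barrier at B3LYP/def2-SVP and at B3LYP-D3(BJ)/def2-SVP.

How often such an estimate holds was counted on some computed cases of the class; for further cases it may hold less often.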